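What did the forecaster think first on seeing `N(C[C:4]#[CH:1])(n1cccc1)c1ccncc1.C1CC([N:5]=[N+:6]=[N-:2])CCC1>>C([c:4]1[n:2][n:6][n:5]([cH:1]1)C1CCCCC1)N(n1cccc1)c1ccncc1`? The forecaster reasoned that the main cost would be distortion. It expected the azide to bend away from linearity. It also expected the alkyne to bend at both carbons.

What can be read off the drawing? As drawn, the step is a cycloaddition of an azide to a terminal alkyne that gives the 1,4-triazole. The bonds that form are C1-N5 and C4-N2. C1 is the terminal alkyne carbon, and C4 bears a methylene group. N5 bears the cyclohexyl group, and N2 is the terminal azide nitrogen. The methylene group joins C4 to an amino nitrogen that carries a pyridine ring and a pyrrole ring.

Does the rest of the substrate matter for the alkyne? The forecaster reasoned that the methylene group would separate the triple bond from those rings. It expected only a weak inductive pull from them. The forecaster concluded that the substrate should behave much like a simple alkyl-substituted terminal alkyne.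

How high should the climb be, then? The forecaster expected the barrier of an ordinary thermal azide-alkyne addition. It expected dispersion contact between the cyclohexyl group and the rings to lower that barrier slightly.

And what of the geometry? The forecaster pictured an early transition state for a strongly exothermic step. It expected a nearly synchronous arrangement of the two forming bonds. It reasoned that the cyclohexyl group on N5 should hold the C1-N5 contact slightly longer than C4-N2.

What has to be known next is where the energies stand. The source of both geometries and energies is OrbMol v2 (a neural network potential). The potential mimics ωB97M-V with def2-TZVPD. Energies and geometries both include a correction from a small network taught on like steps at the potential's target DFT level. The measure is gas-phase electronic energy, from the separated molecules. Across the whole step the calculation finds an energy change of -75.5 kcal/mol between the isolated, relaxed molecules of the two sides.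

How high is the climb? The computation returns an activation barrier of 18.4 kcal/mol. The blind forecast of 17.0 kcal/mol for the barrier proved 1.4 kcal/mol too low. The path was traced from one initial conformer.

How far have the bonds changed at the saddle point? GFN2-xTB yielded the Wiberg bond orders and the charges. The two contacts between the molecules show a C1-N5 bond order of 0.26 at the saddle and a C4-N2 bond order of 0.25. The alkyne carbons have a C1-C4 bond order of 2.59. The azide chain has an N5-N6 bond order of 1.48 and an N6-N2 bond order of 2.08.

How long are the new bonds in the product? The computed structures have C1-N5 measuring 1.35 Å in the path's last minimum and C4-N2 measuring 1.35 Å at the product end of the path.

And at the saddle point? The optimised structure has C1-N5 at 2.11 Å at the saddle point. The guess of 2.20 Å for C1-N5 proved 0.09 Å too long.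

Which of the two contacts is the longer? C4-N2 in the transition structure, 2.17 Å, is longer than C1-N5, 2.11 Å. The forecaster's guess that C1-N5 would be the longer contact did not hold. The blind guess of 2.15 Å for C4-N2 at the saddle point was 0.02 Å too short.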